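What is the barrier of the step `C[CH2:2][S:4][S@:7](c1ccccc1F)=[O:6]>>C[CH:2]=[S:4].Fc1ccccc1[S:7][OH:6]`, and which numbers can stand for it?

H2-O6 forms, H2-C2 breaks and S4-S7 breaks. C2-S4 rises to a double bond, and S7-O6 drops to a single bond. In the reactant, C2 is the methylene carbon of the ethyl group and carries H2. C2 is bonded to S4, S4 is bonded to S7, and S7 carries the doubly bonded O6 and the fluorophenyl ring. H2 thus travels from C2 to O6, the ethyl fragment leaves with S4, and the aryl fragment keeps S7 and O6. Going round the chain, H2, C2, S4, S7 and O6 are the reacting atoms, and at the transition state they form a ring of five atoms.

As drawn, from left to right, this step is a syn elimination of a thiosulfinate over five centres, giving a thiocarbonyl compound and a sulfenic acid.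

Three questions are open. How high does the saddle point stand above the reactant? How far does that height move when the same geometries are taken to other levels? And where does the path end in energy, relative to its start?

A barrier means nothing until the terms of the count are stated. Energies are given in electronic energy at ωB97M-V/def2-TZVP//B3LYP-D3(BJ)/def2-SVP in the gas phase and a barrier is counted from the reactant at its lowest located minimum, unless something else is named. For the step from the thiosulfinate to the two products, the calculation gives a 28.9 kcal/mol barrier at ωB97M-V/def2-TZVP//B3LYP-D3(BJ)/def2-SVP in the gas phase, in electronic energy, above the reactant at its lowest located minimum.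

Next comes the level of theory, with the geometries held as they are and the energy evaluation exchanged. On the geometries optimised at B3LYP-D3(BJ)/def2-SVP, the saddle point's and those of the minima on both sides, the barrier in electronic energy above the reactant at its lowest located minimum in the gas phase comes to 17.0 kcal/mol at B3LYP-D3(BJ)/def2-SVP, 26.8 kcal/mol at M06-2X/def2-TZVP, 25.6 kcal/mol at PBE0-D3(BJ)/def2-TZVP, 29.1 kcal/mol at ωB97X-D/def2-TZVP and 28.9 kcal/mol at ωB97M-V/def2-TZVP. Three of these can also be put as shifts against the level that supplied the geometries. With B3LYP-D3(BJ)/def2-SVP as the reference, M06-2X/def2-TZVP//B3LYP-D3(BJ)/def2-SVP gives a barrier, counted from the reactant at its lowest located minimum, that is 9.8 kcal/mol higher, in electronic energy in the gas phase. For the next functional, with B3LYP-D3(BJ)/def2-SVP as the reference, PBE0-D3(BJ)/def2-TZVP//B3LYP-D3(BJ)/def2-SVP gives a barrier, counted from the reactant at its lowest located minimum, that is 8.6 kcal/mol higher, in electronic energy in the gas phase. And for the third, with B3LYP-D3(BJ)/def2-SVP as the reference, ωB97X-D/def2-TZVP//B3LYP-D3(BJ)/def2-SVP gives a barrier, counted from the reactant at its lowest located minimum, that is 12.1 kcal/mol higher, in electronic energy in the gas phase.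

What remains is where the step leads. The path ends with an 11.2 kcal/mol reaction energy at ωB97M-V/def2-TZVP//B3LYP-D3(BJ)/def2-SVP in the gas phase, in electronic energy, between the minima at the two ends of the path. The same two ends show a 2.3 kcal/mol reaction energy at B3LYP-D3(BJ)/def2-SVP in the gas phase, in electronic energy, between the minima at the two ends of the path.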